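A: Start from the structure, `CCC(=O)[C:2]#[C:3][CH2:8][O:1][CH:5]=[CH2:4]`. O1 links two carbon groups: the vinyl group made of C5 and C4, and the methylene C8. C8 is bonded to C3 of the alkyne, and C2, the other alkyne carbon, carries the propanoyl group.

B: So the chain runs C4, C5, O1, C8, C3, C2. What changes along it?

A: C4-C2 forms and O1-C8 breaks. C5-O1 rises to a double bond, which gives an aldehyde, while C4-C5 drops to a single bond. C8-C3 rises to a double bond, and C3-C2 is a triple bond in the reactant and a double bond in the product. C3 then holds two double bonds, an allene. The product is `CCC(=O)[C:2]([CH2:4][CH:5]=[O:1])=[C:3]=[CH2:8]`.

B: And the shape at the saddle point?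

A: The reacting atoms form a ring of six atoms there. The saddle point and the minima on both sides were optimised at B3LYP-D3(BJ)/def2-SVP; every other level is a single point on those structures.

B: Then the open questions are these. How high is the barrier at the level of the optimisation, what does the step release, and how does each of the other levels shift the barrier?

A: One convention before any energy: what follows is electronic energy at B3LYP-D3(BJ)/def2-SVP in the gas phase wherever nothing else is named, with each barrier counted from the reactant at its lowest located minimum. For this step the calculation finds a 23.0 kcal/mol barrier in electronic energy above the reactant at its lowest located minimum at B3LYP-D3(BJ)/def2-SVP in the gas phase. The two sides are separated by a reaction energy in electronic energy between the separate, relaxed molecules of the two sides at B3LYP-D3(BJ)/def2-SVP in the gas phase that comes to -27.6 kcal/mol.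

B: Take the other basis set under the same functional next.

A: That single point yields a 21.1 kcal/mol barrier in electronic energy above the reactant at its lowest located minimum at B3LYP-D3(BJ)/6-31G(d)//B3LYP-D3(BJ)/def2-SVP in the gas phase. As for the shift, in electronic energy in the gas phase, the change from B3LYP-D3(BJ)/def2-SVP to B3LYP-D3(BJ)/6-31G(d)//B3LYP-D3(BJ)/def2-SVP lowers the barrier, counted from the reactant at its lowest located minimum, by 1.9 kcal/mol. Beside it stands a reaction energy in electronic energy between the separate, relaxed molecules of the two sides at B3LYP-D3(BJ)/6-31G(d)//B3LYP-D3(BJ)/def2-SVP in the gas phase that comes to -28.5 kcal/mol.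

B: Now keep the basis set of the optimisation and change the functional.

A: Computed that way, the step has a 26.5 kcal/mol barrier in electronic energy above the reactant at its lowest located minimum at ωB97X-D/def2-SVP//B3LYP-D3(BJ)/def2-SVP in the gas phase. Against the home level, in electronic energy in the gas phase, the change from B3LYP-D3(BJ)/def2-SVP to ωB97X-D/def2-SVP//B3LYP-D3(BJ)/def2-SVP raises the barrier, counted from the reactant at its lowest located minimum, by 3.5 kcal/mol. The accompanying value is a reaction energy in electronic energy between the separate, relaxed molecules of the two sides at ωB97X-D/def2-SVP//B3LYP-D3(BJ)/def2-SVP in the gas phase that comes to -28.0 kcal/mol.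

B: Two levels remain, both with the triple-zeta basis set. What does the first say?

A: It returns a 27.0 kcal/mol barrier in electronic energy above the reactant at its lowest located minimum at ωB97M-V/def2-TZVP//B3LYP-D3(BJ)/def2-SVP in the gas phase. Here in electronic energy in the gas phase, the change from B3LYP-D3(BJ)/def2-SVP to ωB97M-V/def2-TZVP//B3LYP-D3(BJ)/def2-SVP raises the barrier, counted from the reactant at its lowest located minimum, by 4.0 kcal/mol. With it comes a reaction energy in electronic energy between the separate, relaxed molecules of the two sides at ωB97M-V/def2-TZVP//B3LYP-D3(BJ)/def2-SVP in the gas phase that comes to -25.9 kcal/mol.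

B: And the last one?

A: The single point there has a 28.3 kcal/mol barrier in electronic energy above the reactant at its lowest located minimum at M06-2X/def2-TZVP//B3LYP-D3(BJ)/def2-SVP in the gas phase, along with a reaction energy in electronic energy between the separate, relaxed molecules of the two sides at M06-2X/def2-TZVP//B3LYP-D3(BJ)/def2-SVP in the gas phase that comes to -22.9 kcal/mol. For the shift, in electronic energy in the gas phase, the change from B3LYP-D3(BJ)/def2-SVP to M06-2X/def2-TZVP//B3LYP-D3(BJ)/def2-SVP raises the barrier, counted from the reactant at its lowest located minimum, by 5.3 kcal/mol.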